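In `CCCC[C:1](CCCC)=[O+:9][O-:5]>>CCCC[C:1]1(CCCC)[O:9][O:5]1` the bond that has to be made is C1-O5, and the drawing marks no bond as broken. C1-O9, double in the reactant, drops to a single bond. O5 carries the negative formal charge and O9 the positive one, and in the product both charges are gone. C1 keeps its two butyl chains, which take no part in the change as drawn. What closes is a three-membered ring. As drawn, from left to right, this step is a closure of a carbonyl oxide to a dioxirane.

At which level were the structures found? The saddle point and the minima on both sides were optimised at B3LYP-D3(BJ)/def2-SVP, and every other level below is a single point on those structures.

How high is the barrier at the level of the optimisation? In what follows, energies are given in electronic energy at B3LYP-D3(BJ)/def2-SVP in the gas phase, unless something else is named, and a barrier is counted from the reactant at its lowest located minimum. Starting from `CCCCC(CCCC)=[O+][O-]`, the step has to pass a barrier of 22.4 kcal/mol in electronic energy above the reactant at its lowest located minimum at B3LYP-D3(BJ)/def2-SVP in the gas phase.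

What do the other two levels give for that climb, with the structures left as they are? Two single points answer this. The calculation gives a barrier of 23.0 kcal/mol in electronic energy above the reactant at its lowest located minimum at M06-2X/def2-TZVP//B3LYP-D3(BJ)/def2-SVP in the gas phase. For the remaining level there is a barrier of 22.9 kcal/mol in electronic energy above the reactant at its lowest located minimum at PBE0-D3(BJ)/def2-TZVP//B3LYP-D3(BJ)/def2-SVP in the gas phase.

What separates `CCCCC(CCCC)=[O+][O-]` and `CCCCC1(CCCC)OO1` in energy? Optimised as they stand, the two sides show a reaction energy of -19.0 kcal/mol in electronic energy between the separate, relaxed molecules of the two sides at B3LYP-D3(BJ)/def2-SVP in the gas phase. One single point brings a reaction energy of -25.0 kcal/mol in electronic energy between the separate, relaxed molecules of the two sides at M06-2X/def2-TZVP//B3LYP-D3(BJ)/def2-SVP in the gas phase. The remaining one brings a reaction energy of -20.5 kcal/mol in electronic energy between the separate, relaxed molecules of the two sides at PBE0-D3(BJ)/def2-TZVP//B3LYP-D3(BJ)/def2-SVP in the gas phase.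

How far does each single point stand from the level of the optimisation, for the barrier? The two levels come in the order used above. Going from B3LYP-D3(BJ)/def2-SVP to M06-2X/def2-TZVP//B3LYP-D3(BJ)/def2-SVP, in electronic energy in the gas phase, moves the barrier, counted from the reactant at its lowest located minimum, by 0.6 kcal/mol, which counts as about the same. Going from B3LYP-D3(BJ)/def2-SVP to PBE0-D3(BJ)/def2-TZVP//B3LYP-D3(BJ)/def2-SVP, in electronic energy in the gas phase, moves the barrier, counted from the reactant at its lowest located minimum, by 0.5 kcal/mol, which counts as about the same.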